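Start with the groups on the reacting atoms, as the reaction is drawn: `C[S@:9](=[O:7])[CH2:8][CH2:1]C(=O)c1ccccc1>>C[S:9][OH:7].O=C(c1ccccc1)[CH:1]=[CH2:8]`. The step drawn here, read from left to right, is a sulfoxide syn elimination.

What sits at C1? This carbon stands next to a ketone: it bears the benzoyl group, the hydrogen H1, a second hydrogen, and C8. And at C8? This is a methylene carbon, bonded to C1 on one side and to S9 on the other, with two hydrogens of its own. S9 is the sulfur of the sulfoxide: it carries a methyl group, the oxygen O7 and C8, and the drawing gives it a defined configuration. Read along the chain and you meet S9, C8, C1 and then the carbonyl carbon with its phenyl ring.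

Which bonds change? H1-C1 breaks. C8-S9 breaks as well, and that makes two bonds lost. H1-O7 forms. C1-C8 rises to a double bond, and S9-O7 drops to a single bond. One molecule goes in and two come out.

What stays as drawn? The phenyl ring, the carbonyl group and the methyl group on S9 stand on the right just as they stand on the left.

And what is new on the right? S9 now bears the methyl group and O7, and O7 bears the former H1: this molecule is the sulfenic acid `CSO`. The other product, `[CH2:8]=[CH:1]C(=O)c1ccccc1`, is a phenyl vinyl ketone: C1 bears the benzoyl group and one hydrogen, and C8 is a terminal methylene carbon.

Barriers from the reactant at its lowest located minimum, in electronic energy, in the gas phase, on geometries optimised at B3LYP-D3(BJ)/def2-SVP. This step's barrier reads 15.5 kcal/mol at B3LYP/def2-SVP and 15.5 kcal/mol at B3LYP-D3(BJ)/def2-SVP, a move by 0.0 kcal/mol. Of its class 35 steps are computed alike: for them that move has a median of +0.7 kcal/mol, and eight of ten lie between -0.3 kcal/mol and +1.2 kcal/mol: this step lies inside that span. The barrier at B3LYP/def2-SVP with the class's median added came within 1.0 kcal/mol of the barrier at B3LYP-D3(BJ)/def2-SVP in eight of ten or more of these steps: allow for as much on a next step of the class. For this step too the sum came within the allowance: 16.2 kcal/mol, 0.7 kcal/mol from its barrier at B3LYP-D3(BJ)/def2-SVP; with nothing added the two barriers lie 0.0 kcal/mol apart; this step is one of the 35 steps counted. The def2-SVP basis is too small for the bonds of oxidised sulfur. With the geometries unchanged, a better level, ωB97M-V/def2-TZVP, gives this step a barrier of 24.7 kcal/mol.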